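`[CH3:4][OH:2].c1ccc(/[CH:1]=[N:8]/c2ncco2)cc1`

C1 carries a phenyl ring and one hydrogen, and a double bond joins it to N8. N8 in turn carries an oxazole ring, attached through the ring carbon that stands between the ring oxygen and the ring nitrogen. That ring has five atoms, and the phenyl ring has six. The other partner is a one-carbon alcohol: C4 holds three hydrogens, H4 among them, and a single bond to O2, and O2 holds H2.

What does the reaction make of these two molecules? It is drawn as `[CH3:4][OH:2].c1ccc(/[CH:1]=[N:8]/c2ncco2)cc1>>[CH2:4]=[O:2].c1ccc([CH2:1][NH:8]c2ncco2)cc1`.

Which bonds have to change? Two bonds form and two break. H4-C4 breaks and H4-C1 forms, so one hydrogen passes from carbon to carbon. O2-H2 breaks and H2-N8 forms, so the hydroxyl hydrogen passes from oxygen to nitrogen. C4-O2 rises to a double bond, and C1-N8 drops to a single bond.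

What stands at each reacting atom at the end? C4 keeps two hydrogens and is the carbon of formaldehyde. C1 holds the phenyl ring, two hydrogens and N8. N8 holds C1, the former H2 and the oxazole ring, which makes the second product a secondary amine. The phenyl ring and the oxazole ring are drawn alike on both sides, and neither has a bond among those that change. All six changes belong to the same step.

How high is the barrier of this step?

Each number in a solvent rests on single points at the gas-phase geometries, in electronic energy at B3LYP-D3(BJ)/def2-SVP, and is set against the gas phase; the barrier is counted from the complex of the two partners; up to 0.5 kcal/mol counts as about the same. The calculation gives this step a barrier of 35.6 kcal/mol in the gas phase.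

Acetonitrile lowers the barrier by 0.5 kcal/mol in the conductor-like model and lowers it by 0.7 kcal/mol in SMD: the first counts as about the same as in the gas phase. Toluene lowers the barrier by 0.3 kcal/mol in the conductor-like model and leaves it unchanged to the tenth of a kcal/mol in SMD: both count as about the same as in the gas phase. Between the two solvents in the conductor-like model the barrier differs by 0.2 kcal/mol, which counts as about the same.

Charges are IAO charges. As drawn, the named atoms are C1 and N8 of the imine, C4 and O2 of the alcohol, and the hydrogens H2 and H4: at them H4-C4 and O2-H2 break, H4-C1 and H2-N8 form, C4-O2 rises to a double bond and C1-N8 drops to a single bond. At the transition state the named atoms bear 0.28 e less charge, signs aside, than at the reactant end of the path. Of every 100 steps computed alike whose named atoms bear over 0.10 e less charge, signs aside, at the transition state, acetonitrile in the conductor-like model lowers the barrier in 30, leaves it about the same in 35 and raises it in 35: this step is one of the 35 with about the same barrier; in SMD acetonitrile lowers this step's barrier.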